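`N[c:7]1[n:6][o:3][cH:4][cH:9]1`

Both reactants are five-membered rings in which O3 is joined to N6 and C4, N6 to C7, C7 to C9, and C9 to C4. The first member, `N[c:7]1[cH:9][cH:4][o:3][n:6]1`, carries an amino group on C7; the second, `Cc1ccon1`, carries a methyl group at that position, and nothing else is changed. For the amino member the step is `N[c:7]1[n:6][o:3][cH:4][cH:9]1>>[CH:4]#[CH:9].N[C:7]#[N+:6][O-:3]`. C7-C9 breaks and O3-C4 breaks, so the ring falls into two fragments: an alkyne made of C4 and C9, and a chain of C7, N6 and O3 that keeps the varied group. The changed group thus sits directly on an atom that gives up a bond.

The forecaster reasoned that the methyl group would do almost nothing either in the ring or in the opened chain. It reasoned that the lone pair of the amino group could push into the multiple bond growing between carbon and nitrogen as the ring opens. The same lone pair was expected to interact with the intact ring too, but that effect was expected to be the gentler one. The forecaster assumed that the transition state would already carry much of the character of the opened chain at C7. On this reasoning the amino member should gain more at the transition state than in the reactant, and its barrier was expected to lie clearly below that of the methyl member.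

For the test of this, energies are given in electronic energy at ωB97M-V/def2-TZVP//B3LYP-D3(BJ)/def2-SVP in the gas phase, unless something else is named, and a barrier is counted from the minimum at the reactant end of the path. On the order of the two barriers, the blind forecast that the amino member would have the lower barrier does not hold: the barrier in electronic energy above the minimum at the reactant end of the path at ωB97M-V/def2-TZVP//B3LYP-D3(BJ)/def2-SVP in the gas phase for the amino member, 103.3 kcal/mol, is higher than that for the methyl member, 99.5 kcal/mol. The calculation gives the effect of the exchange directly: the barrier in electronic energy above the minimum at the reactant end of the path at ωB97M-V/def2-TZVP//B3LYP-D3(BJ)/def2-SVP in the gas phase of the amino member lies 3.8 kcal/mol above that of the methyl member. On the size of the difference, the blind forecast of 4.0 kcal/mol for the gap by which the amino member would lie below the other, both barriers taken in electronic energy above the minimum at the reactant end of the path at ωB97M-V/def2-TZVP//B3LYP-D3(BJ)/def2-SVP in the gas phase, came out 7.8 kcal/mol too large.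

The transition states are described by bond orders and charges; the charges are IAO charges and the bond orders are of Wiberg's kind, in the IAO basis, at B3LYP-D3(BJ)/def2-SVP. According to the calculation, the transition state is late in both members. The bond at the substituted carbon is the one to ask about: C7-C9 has made 83% of its change in bond order at the transition state of the amino member, and C7-C9 has made 78% of its change in bond order at the transition state of the methyl member. Within the amino member, O3-C4 and C7-C9 are about equally far along at the transition state of the amino member. For the substituted carbon itself, the calculation finds that the charge on C7 at the transition state of the amino member, 0.08 e, is more positive than that at the transition state of the methyl member, 0.04 e. Elsewhere in the ring, the two members are about the same in the share of its change in bond order that O3-C4 has made, the charge on C9, the charge on C4 and the charge on O3, all at the transition state. As for where the step ends, the calculation finds that the reaction energy in electronic energy between the minima at the two ends of the path at ωB97M-V/def2-TZVP//B3LYP-D3(BJ)/def2-SVP in the gas phase for the methyl member, 81.1 kcal/mol, is lower than that for the amino member, 91.1 kcal/mol.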